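The ethyl member: `CC/[C:1]([CH3:3])=[CH:8]/[CH:4]=[O:2]>>CC[C:1](=[CH2:3])/[CH:8]=[CH:4]\[OH:2]`. The 3-methoxyphenyl member: `COc1cccc(/[C:1]([CH3:3])=[CH:8]/[CH:4]=[O:2])c1>>COc1cccc([C:1](=[CH2:3])/[CH:8]=[CH:4]\[OH:2])c1`. Taken from left to right as drawn, the one reaction is a [1,5] sigmatropic shift of hydrogen from a methyl group, cis to the carbonyl group, to the oxygen of an enone or enal, giving a dienol and so is the other.

What stays the same in both reactions is the five-atom chain C3, C1, C8, C4, O2 and the hydrogen H3. On the left-hand side stands an enal: C3 is a methyl carbon on C1 and carries H3, and C4 is the aldehyde carbon, bonded to O2. On the right-hand side stands a dienol, with C3 as a methylene end and O2 as a hydroxyl oxygen carrying the former H3. H3-O2 is the new bond on the right, and H3-C3 is gone. C3-C1 rises to a double bond and so does C8-C4, while C1-C8 drops to a single bond and C4-O2 drops to a single bond. The one group changed is the one on C1, an atom whose bonds change, and it stands there on both sides. In the ethyl member the group's methylene carbon is the atom bonded to C1. In the 3-methoxyphenyl member a ring carbon is bonded to C1, and the methoxy group sits further off, meta to that ring carbon.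

The four numbers rest on the structures optimised at B3LYP-D3(BJ)/def2-SVP, on which the harmonic frequencies are computed at the same level; the reaction energies compared come from the single level B3LYP-D3(BJ)/def2-SVP, for the gas phase; a difference of 1.0 kcal/mol or less is too close to call; above that, the lower reaction energy is the more negative or less positive one; both reaction energies are defined alike: the difference between the reactant and the product, each at its lowest located minimum, with the left-hand side subtracted; each free energy is that of ideal gases at 1 atm and 298.15 K. The reaction energies in electronic energy are 10.7 kcal/mol (the ethyl member) and 8.3 kcal/mol (the 3-methoxyphenyl member): the 3-methoxyphenyl member is lower in reaction energy by 2.4 kcal/mol. The ethyl member has a reaction energy of 11.7 kcal/mol in free energy, the 3-methoxyphenyl member one of 9.4 kcal/mol: the 3-methoxyphenyl member is lower in reaction energy by 2.3 kcal/mol. The difference, the 3-methoxyphenyl member's reaction energy less the ethyl member's, is what a formal exchange would cost or give: the 3-methoxyphenyl member's reaction forwards together with the ethyl member's backwards. On going from electronic energy to free energy the reaction energy of the ethyl member shifts by +1.0 kcal/mol, the one of the 3-methoxyphenyl member by +1.1 kcal/mol; the difference between the two changes by 0.1 kcal/mol, from -2.4 kcal/mol to -2.3 kcal/mol. From 67 reactions of this class 75 pairs were formed and counted: by size, reaction energies shift by 1.5 kcal/mol in the median and differences change by 0.3 kcal/mol; eight in ten differences change by no more than 0.5 kcal/mol; a lower member is named in electronic energy in 44 pairs; in free energy that member stays lower in 39, gives way in none, and the call is too close in 5; that count includes this pair. For one more pair from the class, the difference in electronic energy is kept as the estimate in free energy, with 0.5 kcal/mol either way covering eight cases out of ten; in 39 of the 44 ranked pairs the lower member stays the same; single reaction energies are shifted at least twice as much, 1.5 kcal/mol against 0.3 kcal/mol in the median; the 0.5 kcal/mol reflects how the differences scatter, not how accurate the harmonic treatment is. This pair: a change of 0.1 kcal/mol in the difference, within the 0.5 kcal/mol that covers eight pairs in ten; the ranking is the same both times: the 3-methoxyphenyl member lies lower in electronic energy and in free energy.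

How often such an estimate holds was counted on some computed cases of the class; for further cases it may hold less often.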